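Bonds to make and break, reading from `C1CO[B:5]([CH2:8][CH:6]=[CH2:2])O1.FC[CH:7]=[O:1]>>FC[C@H:7]([CH2:2][CH:6]=[CH2:8])[O:1][B:5]1OCCO1`: C2-C7 and B5-O1 are new on the product side, and C8-B5 is gone. As drawn, from left to right, this step is an allylboration of an aldehyde.

Left side, one: `[CH2:2]=[CH:6][CH2:8][B:5]1OCCO1`, a boronic ester of ethylene glycol. B5 sits in a five-membered ring with two oxygens and a two-carbon bridge, and its one carbon substituent is the allyl chain: C8 on boron, then C6, then terminal C2, with the double bond between C6 and C2. Left side, two: `[O:1]=[CH:7]CF`, fluoroacetaldehyde. C7 is the carbonyl carbon, double-bonded to O1, and it bears one hydrogen and a fluoromethyl group.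

Right side: `[CH2:8]=[CH:6][CH2:2][C@@H:7](CF)[O:1][B:5]1OCCO1`, one molecule holding all the atoms of both. C7 now has four different substituents, namely hydrogen, the fluoromethyl group, O1 and C2, and it is drawn with a defined configuration. O1-C7 drops to a single bond. The allyl chain is attached through its other end: C2 is now the methylene on C7, C2-C6 drops to a single bond, and C6-C8 rises to a double bond, with C8 as the terminal methylene. B5 passes from C8 to O1, leaving boron with three oxygens and no carbon.

Reaction energies are differences between the separate, relaxed molecules of the two sides; both levels are run on one set of geometries, from B3LYP-D3(BJ)/def2-SVP; the energies are electronic, in the gas phase. This step's reaction energy reads -48.1 kcal/mol at M06-2X/def2-TZVP and -44.9 kcal/mol at ωB97M-V/def2-TZVP, a shift of +3.2 kcal/mol. Among the 98 steps counted for this class, the median shift is +2.6 kcal/mol and eight of ten fall between +2.1 kcal/mol and +3.1 kcal/mol; among those counted, this step lies over that span. As to a further step of the class, the class's rule gives its reaction energy at ωB97M-V/def2-TZVP as the one at M06-2X/def2-TZVP plus 2.6 kcal/mol; the margin is 0.5 kcal/mol, as far as that span reaches from the median; the margin tells how well the one level can stand in for the other in this class, not how accurate either is. Worked on this step, -48.1 kcal/mol plus 2.6 kcal/mol makes -45.5 kcal/mol, where ωB97M-V/def2-TZVP gives -44.9 kcal/mol; 0.6 kcal/mol apart, outside the margin.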